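Notes to self on what "the barrier" means for one hydrogen shift. Start from the drawing, `COC[C@H:6](C)/[CH:9]=[CH:1]\[CH:5]=[CH2:4]>>COC/[C:6](C)=[CH:9]\[CH:1]=[CH:5]/[CH3:4]`. C6 carries H6, a methyl group and a methoxymethyl group, and it is joined to C9. From C9 the chain runs through C1 and C5 to the methylene end C4. For the product to appear, H6-C6 breaks and H6-C4 forms. C6-C9 rises to a double bond and C9-C1 drops to a single bond. C1-C5 rises to a double bond and C5-C4 drops to a single bond. C6 stops being a stereocentre and C4 ends up as a methyl group.

Now the blind estimate, made from the structures alone. The forecaster reasoned that hydrogen shifts of this type across a cis diene have intrinsically high barriers. It reasoned that the hydrogen leaves a tertiary carbon, so the bond to be broken should be a weaker one. The new double bond at C6 would be trisubstituted, which the forecaster thought should stabilise both the saddle point and the product. On balance the forecaster expected the barrier to sit somewhat under that of the unsubstituted case. For the reaction energy, the forecaster argued that a terminal alkene is exchanged for a trisubstituted one, so the product should lie below the reactant. It thought that the cis arrangement of the product diene would take back part of this.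

Convention before any number: energies are given in electronic energy at ωB97M-V/def2-TZVP//B3LYP-D3(BJ)/def2-SVP in the gas phase, unless something else is named, and a barrier is counted from the reactant at its lowest located minimum. For this saddle point the calculation gives a barrier in electronic energy above the reactant at its lowest located minimum at ωB97M-V/def2-TZVP//B3LYP-D3(BJ)/def2-SVP in the gas phase that comes to 38.1 kcal/mol. The blind forecast of 33.0 kcal/mol for the barrier in electronic energy above the reactant at its lowest located minimum at ωB97M-V/def2-TZVP//B3LYP-D3(BJ)/def2-SVP in the gas phase lies 5.1 kcal/mol under the calculated value. On the energy balance of the two sides, the blind forecast of -4.0 kcal/mol for the reaction energy in electronic energy between the separate, relaxed molecules of the two sides at ωB97M-V/def2-TZVP//B3LYP-D3(BJ)/def2-SVP in the gas phase lies 0.8 kcal/mol under the calculated value and counts as a hit.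

Next, the starting point of the count. Following the path back from the saddle point ends in a minimum of its own, and from there one gets a barrier in electronic energy above the minimum at the reactant end of the path at ωB97M-V/def2-TZVP//B3LYP-D3(BJ)/def2-SVP in the gas phase that comes to 36.3 kcal/mol.

Then the kind of energy, step by step, back at the usual zero. To begin, going from electronic energy to electronic energy with zero-point energy at B3LYP-D3(BJ)/def2-SVP in the gas phase lowers the barrier, counted from the reactant at its lowest located minimum, by 3.2 kcal/mol. One kind further, going from electronic energy to enthalpy at B3LYP-D3(BJ)/def2-SVP in the gas phase lowers the barrier, counted from the reactant at its lowest located minimum, by 3.9 kcal/mol. With the harmonic entropy included, the result is a barrier in free energy (harmonic, 1 atm) above the reactant at its lowest located minimum at ωB97M-V/def2-TZVP//B3LYP-D3(BJ)/def2-SVP in the gas phase that comes to 36.7 kcal/mol. The treatment after Grimme lets each vibration's entropy lie between that of a harmonic oscillator and that of a free rotor, closer to the rotor the softer the vibration, while zero-point energy and enthalpy stay harmonic. With that treatment, going from electronic energy to free energy (low modes after Grimme, 1 atm) at B3LYP-D3(BJ)/def2-SVP in the gas phase lowers the barrier, counted from the reactant at its lowest located minimum, by 2.2 kcal/mol. Changing the standard state as well, the saddle point comes with a barrier in free energy (low modes after Grimme, 1 M) above the reactant at its lowest located minimum at ωB97M-V/def2-TZVP//B3LYP-D3(BJ)/def2-SVP in the gas phase that comes to 35.9 kcal/mol.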